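`[CH2:6]=[O+:8][O-:3].[OH2:2]`

C6-O2 and O3-H2 have to be made and O2-H2 has to be broken in `[CH2:6]=[O+:8][O-:3].[OH2:2]>>[CH2:6]([O:8][OH:3])[OH:2]`. The step drawn here, read from left to right, is an addition of the O-H bond of a single water or alcohol molecule across a carbonyl oxide, computed in the gas phase. On the left stand two molecules. The carbonyl oxide is a chain of three heavy atoms, C6, O8 and O3: C6 is a methylene end, double-bonded to O8, which bears a formal positive charge, and the terminal O3 bears a formal negative charge. The water is O2 with H2 and one further hydrogen. On the right stands one molecule, hydroxymethyl hydroperoxide. The formal charges on O8 and O3 are gone there. Its carbon C6 has gained O2 as a hydroxyl group, and that oxygen has one hydrogen left. H2 now caps O3, which turns the charged end of the oxide into a hydroperoxide group. C6-O8 drops to a single bond. Both reaction energies are differences between the separate, relaxed molecules of the two sides, product side less reactant side; in this class two molecules become one; geometries, harmonic frequencies and energies are all computed at B3LYP-D3(BJ)/def2-SVP in the gas phase. The electronic reaction energy of this step, -53.7 kcal/mol, becomes -48.4 kcal/mol with zero-point energy: the correction amounts to +5.3 kcal/mol. Joining two molecules into one turns part of their free motion into vibrations; each vibration holds zero-point energy even at absolute zero, and the product side carries more of that energy. Over 22,029 computed steps of every class in which two molecules become one (up to 28 non-hydrogen atoms), the corrections centre on a median of +4.5 kcal/mol, with four in five between +3.4 kcal/mol and +5.6 kcal/mol; where no class is known, add 4.5 kcal/mol to the electronic reaction energy and keep a margin of 1.1 kcal/mol. That count is mostly of cycloadditions, though, and a whole class of any kind can lie outside its margin. Counting this class alone, 95 steps give a median correction of +3.7 kcal/mol, four in five between +2.9 kcal/mol and +4.9 kcal/mol; the step told here stands over that range. To estimate the reaction energy with zero-point energy of a further step of this class, add 3.7 kcal/mol to its electronic reaction energy and allow 1.2 kcal/mol, as far as that range reaches from the median; it is the correction's spread that the margin measures: how accurate the reaction energy is at this level is another matter. On this step, by the count of molecules alone, -53.7 kcal/mol plus 4.5 kcal/mol gives -49.2 kcal/mol, 0.8 kcal/mol from the computed -48.4 kcal/mol: inside the count's margin of 1.1 kcal/mol. By the class's rule the estimate is -53.7 kcal/mol plus 3.7 kcal/mol, or -50.0 kcal/mol: a gap of 1.6 kcal/mol to the computed -48.4 kcal/mol, outside that rule's margin of 1.2 kcal/mol; of the two the rule by the count of molecules lands nearer.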